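`C[C:2](N)=[O:6].CC1(C)[NH:4][CH2:1]1`

At the saddle point the reacting atoms C1, H1, C2, O6, H4 and N4 form a ring of six atoms, and every bond that changes lies in it. The two molecules are the amide `C[C:2](N)=[O:6]` and the aziridine `CC1(C)[NH:4][CH2:1]1`. In the aziridine, N4 carries H4 and the neighbouring ring carbon C1 carries H1. In the amide, C2 is joined to O6 by a double bond. The products are `CC1(C)[N:4]=[CH:1]1` and `C[CH:2](N)[OH:6]`. Reading the two sides against each other gives the changes. C1-H1 breaks and H1-C2 forms, which moves one hydrogen from carbon to carbon. N4-H4 breaks and H4-O6 forms, which moves the other hydrogen from nitrogen to oxygen. C1-N4 rises to a double bond inside the small ring, and C2-O6 drops to a single bond. Two hydrogen atoms thus pass from one molecule to the other in the same step.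

The saddle point and the minima on both sides were optimised at B3LYP-D3(BJ)/def2-SVP in the gas phase; each further level is a single point on those structures. How high is the barrier at the level of the geometries? What do the other two levels give for it, and how many kilocalories per mole separate each of them from the first? For the energies a convention is needed: what follows is electronic energy at B3LYP-D3(BJ)/def2-SVP in the gas phase wherever nothing else is named, with each barrier counted from the separated molecules.

For the transfer of the two hydrogens the calculation finds a barrier in electronic energy above the separated molecules at B3LYP-D3(BJ)/def2-SVP in the gas phase that comes to 52.7 kcal/mol. The single point with the dispersion term left out yields a barrier in electronic energy above the separated molecules at B3LYP/def2-SVP//B3LYP-D3(BJ)/def2-SVP in the gas phase that comes to 58.2 kcal/mol. The third level assigns this saddle point a barrier in electronic energy above the separated molecules at ωB97M-V/def2-TZVP//B3LYP-D3(BJ)/def2-SVP in the gas phase that comes to 61.7 kcal/mol.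

The reaction energies come next. The computed value at the level of the geometries is a reaction energy in electronic energy between the separate, relaxed molecules of the two sides at B3LYP-D3(BJ)/def2-SVP in the gas phase that comes to 40.0 kcal/mol. The second level has a reaction energy in electronic energy between the separate, relaxed molecules of the two sides at B3LYP/def2-SVP//B3LYP-D3(BJ)/def2-SVP in the gas phase that comes to 39.8 kcal/mol. The third has a reaction energy in electronic energy between the separate, relaxed molecules of the two sides at ωB97M-V/def2-TZVP//B3LYP-D3(BJ)/def2-SVP in the gas phase that comes to 37.6 kcal/mol.

The shifts of the barrier are taken in the same order of levels. Set against B3LYP-D3(BJ)/def2-SVP, B3LYP/def2-SVP//B3LYP-D3(BJ)/def2-SVP raises the barrier, counted from the separated molecules, by 5.5 kcal/mol, both in electronic energy in the gas phase. Set against B3LYP-D3(BJ)/def2-SVP, ωB97M-V/def2-TZVP//B3LYP-D3(BJ)/def2-SVP raises the barrier, counted from the separated molecules, by 9.1 kcal/mol, both in electronic energy in the gas phase.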